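The difluoromethyl member: `C[N+:4](=[CH2:1])[N-:5]C(=O)c1ccccc1.FC(F)[C:6]#[CH:8]>>C[N:4]1[CH2:1][CH:8]=[C:6](C(F)F)[N:5]1C(=O)c1ccccc1`. The cyanomethyl member: `C[N+:4](=[CH2:1])[N-:5]C(=O)c1ccccc1.N#CC[C:6]#[CH:8]>>C[N:4]1[CH2:1][CH:8]=[C:6](CC#N)[N:5]1C(=O)c1ccccc1`. Taken from left to right as drawn, each of the two reactions is a 1,3-dipolar cycloaddition of an azomethine imine to an alkyne.

The left-hand side of both reactions holds the same azomethine imine, `C[N+:4](=[CH2:1])[N-:5]C(=O)c1ccccc1`: its methylene carbon C1 is double-bonded to N4, which carries a methyl group and a formal positive charge, and N4 is joined to N5, which carries a benzoyl group and a formal negative charge. Its partner on that side is an alkyne with a hydrogen on C8 and a substituent on C6, the two carbons joined by a triple bond. The right-hand side of each reaction is one neutral molecule containing a five-membered ring. That ring consists of N4, C1, C8, C6 and N5 in this order. The right-hand side has two bonds that the left-hand side lacks: C1-C8 and N5-C6. No bond of the left-hand side is gone altogether. C1-N4, double on the left, is single on the right, and C8-C6, triple on the left, is double on the right. The formal charges on N4 and N5 are gone.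

The one changed group stands on C6, an atom that takes part in a new bond, on both sides of each reaction. In the difluoromethyl member it is a carbon bearing two fluorines and a hydrogen; in the cyanomethyl member it is a methylene carbon bearing a cyano group. The fluorines and the cyano carbon stand two bonds from C6, on the alkyne and on the ring alike.

A reaction energy is, for both members, the difference between the separate, relaxed molecules of the two sides, left-hand side subtracted from right-hand side; only the level changes; the reaction energies stay electronic and in the gas phase; reaction energies are ranked with their signs, the more negative being the lower, and not ranked at 1.0 kcal/mol or less apart; the four numbers rest on the structures optimised at B3LYP-D3(BJ)/def2-SVP.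

At B3LYP/def2-SVP the reaction energy of the difluoromethyl member is -56.8 kcal/mol and that of the cyanomethyl member -55.6 kcal/mol; the difference comes to 1.2 kcal/mol, and the lower value belongs to the difluoromethyl member.

The difluoromethyl member's reaction energy at B3LYP-D3(BJ)/def2-SVP amounts to -65.5 kcal/mol, the cyanomethyl member's to -64.9 kcal/mol: too close to call, the difference being 0.6 kcal/mol.

Subtracting the difluoromethyl member's reaction energy from the cyanomethyl member's gives the energy of a formal exchange: the cyanomethyl member's reaction forwards, the difluoromethyl member's backwards.

From B3LYP/def2-SVP to B3LYP-D3(BJ)/def2-SVP, -8.7 kcal/mol is the shift of the difluoromethyl member's reaction energy and -9.3 kcal/mol that of the cyanomethyl member's; with its sign, the difference is +1.2 kcal/mol before and +0.6 kcal/mol after the change, 0.6 kcal/mol apart.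

The count for this class covers 263 pairs built from 257 reactions: 0.6 kcal/mol is the median size of a difference's change, 7.6 kcal/mol that of a reaction energy's shift; in eight pairs out of ten the change is 0.9 kcal/mol or less; of 214 pairs with a lower member at B3LYP/def2-SVP, that member is still the lower at B3LYP-D3(BJ)/def2-SVP in 193, the other one in none, and the call is too close in 21; this pair is one of the pairs counted for the class.

In the case of one more pair from this class, the difference at B3LYP/def2-SVP is kept as the estimate at B3LYP-D3(BJ)/def2-SVP, with 0.9 kcal/mol either way covering eight cases out of ten; the lower member stays the lower in 193 of 214 pairs that can be ranked; single reaction energies are shifted at least twice as much, 7.6 kcal/mol against 0.6 kcal/mol in the median; what is measured is the change of level, not the error of either level.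

In this pair the difference changes by 0.6 kcal/mol, within the rule's 0.9 kcal/mol; and a ranking is possible at B3LYP/def2-SVP (the difluoromethyl member lower) but not at B3LYP-D3(BJ)/def2-SVP.

How often such an estimate holds was counted on some computed cases of the class; for further cases it may hold less often.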